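Consider the reactant end of the path, before any bond has started to change, where the reaction as drawn is `CO[C@H:5]1[C:8](=O)[CH:7]=[C:4]1c1cccc(C#N)c1>>CO/[CH:5]=[C:4](/c1cccc(C#N)c1)[CH:7]=[C:8]=O`. As drawn, from left to right, this step is an electrocyclic ring opening of a cyclobutenone to a vinylketene. The reactant is a four-membered carbocycle whose ring runs C4, C5, C8, C7 and back to C4. Its one ring double bond joins C7 and C4, and C8 is the carbonyl carbon, bonded within the ring to C5 and C7. Each ring atom carries something different. C5 is a stereocentre and bears a methoxy group and one hydrogen. C8 bears the carbonyl oxygen. C7 bears one hydrogen. C4 bears an aryl ring, a phenyl group with a cyano group meta to the point of attachment. The methoxy group and the aryl ring therefore sit on neighbouring ring atoms, and both of those atoms are joined to the carbons of the changing framework. The carbonyl group lies next to C5 on one side of the ring, and the alkene carbon C7 lies next to it on the other.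

Reactant and product are isomers, and the whole change lies in the bonds among the four ring carbons. One bond breaks: C8-C5, the bond between the carbonyl carbon and the methoxy-bearing carbon. With that bond gone, the ring is open, and the four carbons form the chain C5, C4, C7, C8. Along this chain, C4-C5 rises to a double bond, C7-C4 drops to a single bond, and C8-C7 rises to a double bond. C8 keeps its oxygen and ends as the central carbon of the ketene unit, doubly bonded to both C7 and the oxygen. C5 keeps its hydrogen and methoxy group, and in the product it is an alkene carbon, which makes the product an enol ether as well as a ketene. C4 keeps the aryl ring. In the product as drawn, the methoxy group on C5 and the aryl ring on C4 stand trans across the new double bond, which places the methoxy group on the same side as C7.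

At B3LYP-D3(BJ)/def2-SVP in the gas phase: electronic energies, counted from the minimum at the reactant end of the path; a bond's progress is the share made of its change in Wiberg bond order between the path's two ends. This step's barrier is 32.9 kcal/mol and its reaction energy +0.5 kcal/mol. The saddle point has C8-C5 at 2.10 Å (bond order 0.41). 56%: so far the breaking bond has come at the saddle point; over 632 steps of the class, computed alike, the median is 59%, and the middle eight tenths run from 56% to 63%: this step lies at the lower edge of that span, within a point of its end. Up to a reaction energy of -1.5 kcal/mol, their median, these steps make up the half with the lower reaction energies, with saddle points at a median of 58%; the other half at 60%: in this class the bonds have come less far at the saddle points of the steps with the lower reaction energies; this step is of the half with the higher reaction energies. Beside two other classes computed alike, from the most downhill on, each with its median reaction energy and the median of how far the bonds have come at its saddle points: a loss of carbon dioxide from a dioxazolone to an isocyanate (the Lossen type), 65 steps: -46.0 kcal/mol, 45%; a propargyl Claisen-type [3,3]-sigmatropic rearrangement to an allene, 120 steps: -24.9 kcal/mol, 38%; this step's class, 632 steps: -1.5 kcal/mol, 59%. Within 4 points of the median of this step's class: there lie eight of ten or more of its steps, and so much a next step of the class has to allow for; less far the lower that next step's reaction energy.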